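The bonds to be made and broken are read off `C=[C:3](N)[CH:4](N)[NH:7][CH:2](N)O>>N[C-:2](O)/[NH+:7]=[CH:4]/N.C=[CH:3]N`: C3-H2 forms, C2-H2 breaks and C4-C3 breaks. What is called its class here: steps of two public data sets, computed anew, whose bonds form, break and change in order between the same elements and in the same pattern as this one's. The reactant `C=[C:3](N)[CH:4](N)[NH:7][CH:2](N)O` is an open chain without a ring, and its backbone runs from a terminal methylene group through C3, C4 and N7 to C2. C3 is an alkene carbon: it is doubly bonded to the methylene carbon and also bears an amino group and C4. C4 is a saturated carbon with four substituents: one hydrogen, an amino group, C3 and N7. N7 is a secondary amine nitrogen that carries one hydrogen and links C4 to C2. C2 is a second saturated carbon, and it bears an amino group, a hydroxyl group, N7 and the hydrogen H2. The carbon that gives up H2 and the carbon that receives it are therefore separated in the chain by N7 and C4. One molecule gives two. The neutral fragment `C=[CH:3]N` is aminoethene, in which C3 bears the former H2 where C4 stood, next to its amino group and its double bond to the methylene carbon. The other fragment, `N/[CH:4]=[NH+:7]/[C-:2](N)O`, is drawn with a formal negative charge on C2, which now bears only its amino group, its hydroxyl group and N7. It has a formal positive charge on N7, which carries a new double bond to C4, and C4 retains its hydrogen and amino group. C2-N7 is drawn as a single bond on both sides of the arrow. Electronic energies in the gas phase, barriers from the minimum at the reactant end of the path; both levels on geometries from B3LYP-D3(BJ)/def2-SVP. From M06-2X/def2-TZVP to ωB97M-V/def2-TZVP this step's barrier goes from 73.0 kcal/mol to 74.1 kcal/mol: by +1.1 kcal/mol. The 48 steps of its class computed alike show +0.3 kcal/mol in the median for that change, eight of ten between -0.4 kcal/mol and +1.1 kcal/mol: this step lies at the upper edge of that span. A small median move, +0.3 kcal/mol: what counts on a next step of this class computed alike is the allowance, 0.8 kcal/mol around the barrier at M06-2X/def2-TZVP with the median added: it held in eight of ten or more of these steps. For this step the sum is 73.3 kcal/mol and the barrier at ωB97M-V/def2-TZVP 74.1 kcal/mol: 0.8 kcal/mol apart, within the allowance; taken as it is, the barrier at M06-2X/def2-TZVP misses that at ωB97M-V/def2-TZVP by 1.1 kcal/mol; this step is one of the 48 steps counted.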